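`C[N+:9](C)(C)[N-:6][C:5](=O)[CH:7]1CC1`

C7-N6, C7-C5 and N6-N9 are the bonds at stake in `C[N+:9](C)(C)[N-:6][C:5](=O)[CH:7]1CC1>>C[N:9](C)C.O=[C:5]=[N:6][CH:7]1CC1`. As drawn, from left to right, this step is a Curtius-type rearrangement of an N-acyl aminimide, the carbon group passing from the acyl carbon to nitrogen as the tertiary amine leaves.

The reactant `C[N+:9](C)(C)[N-:6][C:5](=O)[CH:7]1CC1` is a neutral molecule with two formal charges on adjacent atoms. N9 carries the positive charge and three methyl groups, and its fourth bond is to N6. N6 carries the negative charge and has two bonded neighbours, N9 and the carbonyl carbon C5. C5 holds a double bond to oxygen and a single bond to C7. C7 bears one hydrogen and belongs to a three-membered carbocycle, whose other two members are methylene carbons. N6-N9 breaks, and N9 becomes the neutral nitrogen of trimethylamine, `CN(C)C`. C7-C5 breaks and C7-N6 forms, a new bond between the ring carbon and N6. C5-N6 rises to a double bond. In the second product, cyclopropyl isocyanate `O=[C:5]=[N:6][CH:7]1CC1`, C5 is the central carbon, with double bonds to oxygen and to N6, and neither product is drawn with a formal charge.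

Nothing was optimised in a solvent model: the gas-phase geometries are kept, and the energy in such a model is computed on them as they are; every barrier here is an electronic energy at B3LYP-D3(BJ)/def2-SVP; barriers are heights above the reactant at its lowest located minimum. For this step a barrier of 42.0 kcal/mol in a conductor-like polarizable continuum model of acetonitrile stands beside one of 41.7 kcal/mol in the SMD (solvation model based on density) continuum model of acetonitrile: the change of model shifts the barrier by -0.3 kcal/mol. In the class as counted, 33 steps, the shifts centre on a median of -0.3 kcal/mol, with eight of ten inside -0.4 kcal/mol to -0.1 kcal/mol; this step, itself counted, lies within that span. As for a further step of this class, the class's rule gives that step's barrier in the SMD model of acetonitrile as the one in the conductor-like model of acetonitrile less 0.3 kcal/mol, plus or minus 0.2 kcal/mol, the farthest that the span runs from its median; what the margin covers is the shift's spread among the counted steps, not a model's error; more than half of the median shift is margin here (0.2 kcal/mol of 0.3 kcal/mol): the direction carries to a further step, the size much less so. Put to this step, the rule gives 42.0 kcal/mol less 0.3 kcal/mol, or 41.7 kcal/mol: to the tenth the barrier computed in the SMD model of acetonitrile; without the 0.3 kcal/mol of the rule the gap is 0.3 kcal/mol.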